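A: Here is the step as drawn: `C[B:1](C)[C@H:2]1[CH:5]=[CH:7][CH:9]=[C:3]1c1ccc(C#N)cc1>>C[B:1](C)[C@@H:5]1[CH:2]=[C:3](c2ccc(C#N)cc2)[CH:9]=[CH:7]1`. C2 carries the boron with its two methyl groups, plus one hydrogen. Its ring neighbours are C3, which bears the cyanophenyl group, and C5, which bears a hydrogen.

B: Where does the boron end up?

A: On C5, the neighbour with the hydrogen. B1-C5 forms and B1-C2 breaks. The cyanophenyl group stays on C3 on both sides.

B: Give the step its name.

A: As drawn, from left to right, this step is a [1,5]-sigmatropic shift of a boryl group around a cyclopentadiene ring.

B: What happens inside the ring?

A: Both sides show a five-membered carbon ring, with its double bonds in new places. C2-C3 rises to a double bond, C7-C9 rises to a double bond, C5-C7 drops to a single bond, and C9-C3 drops to a single bond.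

B: That leaves the open questions. How high is the barrier to this shift? What reaction energy separates the two sides? And how far do these numbers differ from one level to the next?

A: Start with the structures. The saddle point and the minima on both sides were optimised at B3LYP-D3(BJ)/def2-SVP, and each other level is a single point on those structures. The level is B3LYP-D3(BJ)/def2-SVP in the gas phase and the energies are given in electronic energy, unless something else is named; a barrier is counted from the reactant at its lowest located minimum. For the shift of the boron from C2 to C5, the calculation gives a barrier of 5.3 kcal/mol in electronic energy above the reactant at its lowest located minimum at B3LYP-D3(BJ)/def2-SVP in the gas phase.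

B: And the two sides of the step?

A: They are separated by a 2.7 kcal/mol reaction energy in electronic energy between the separate, relaxed molecules of the two sides at B3LYP-D3(BJ)/def2-SVP in the gas phase.

B: Now the single points. What comes out at M06-2X/def2-TZVP?

A: The saddle point stands at a barrier of 3.5 kcal/mol in electronic energy above the reactant at its lowest located minimum at M06-2X/def2-TZVP//B3LYP-D3(BJ)/def2-SVP in the gas phase. The two sides are separated by a 2.0 kcal/mol reaction energy in electronic energy between the separate, relaxed molecules of the two sides at M06-2X/def2-TZVP//B3LYP-D3(BJ)/def2-SVP in the gas phase.

B: What is the shift in the barrier?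

A: Set against B3LYP-D3(BJ)/def2-SVP, M06-2X/def2-TZVP//B3LYP-D3(BJ)/def2-SVP lowers the barrier, counted from the reactant at its lowest located minimum, by 1.8 kcal/mol, both in electronic energy in the gas phase.

B: And at ωB97M-V/def2-TZVP?

A: Here the saddle point stands at a barrier of 4.1 kcal/mol in electronic energy above the reactant at its lowest located minimum at ωB97M-V/def2-TZVP//B3LYP-D3(BJ)/def2-SVP in the gas phase. The two sides are separated by a 1.7 kcal/mol reaction energy in electronic energy between the separate, relaxed molecules of the two sides at ωB97M-V/def2-TZVP//B3LYP-D3(BJ)/def2-SVP in the gas phase.

B: And the shift for this one?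

A: Set against B3LYP-D3(BJ)/def2-SVP, ωB97M-V/def2-TZVP//B3LYP-D3(BJ)/def2-SVP lowers the barrier, counted from the reactant at its lowest located minimum, by 1.2 kcal/mol, both in electronic energy in the gas phase.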